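Question: which bonds have to be made and broken in `O=[c:3]1[o:6][c:5](-c2ccc(C3CCC3)cc2)[n:1][s:9]1>>O=[C:3]=[O:6].c1cc([C:5]#[N+:1][S-:9])ccc1C1CCC1`, and what barrier does this step have?

The step drawn here, read from left to right, is a loss of carbon dioxide from a 1,3,4-oxathiazol-2-one to a nitrile sulfide.

The bonds to break are C5-O6 and S9-C3. No new bond joins two atoms that were unbonded in the reactant: C3-O6 rises to a double bond and C5-N1 rises to a triple bond. All four of these bonds lie in one ring. The reactant `O=[c:3]1[o:6][c:5](-c2ccc(C3CCC3)cc2)[n:1][s:9]1` holds a five-membered ring that runs from C3 through O6, C5, N1 and S9 and back to C3. C3 is the ring's carbonyl carbon: it carries an exocyclic oxygen by a double bond and has O6 and S9 as its ring neighbours. C5 stands between O6 and N1 and carries the one substituent on the ring, a phenyl ring. That phenyl ring bears a cyclobutyl group para to C5, and neither of these two carbocycles has a bond that changes. The nitrogen-sulfur bond also stays in place, joining N1 to S9 on both sides of the reaction.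

Breaking two ring bonds opens the five-membered ring and gives two molecules. One is carbon dioxide, `O=[C:3]=[O:6]`, in which C3 now bears two doubly bonded oxygens, O6 and the former carbonyl oxygen. The other is the nitrile sulfide `[S-:9][N+:1]#[C:5]c1ccc(C2CCC2)cc1`, in which C5 bears the aryl group and a triple bond to N1, N1 has a formal positive charge, and the terminal S9 has a formal negative charge.

Electronic energies in the gas phase, barriers from the reactant at its lowest located minimum; both levels on geometries from B3LYP-D3(BJ)/def2-SVP. At M06-2X/def2-TZVP this step's barrier is 39.9 kcal/mol, at ωB97M-V/def2-TZVP 41.0 kcal/mol: a move by +1.1 kcal/mol. Its class, 170 steps computed alike, has a median of +1.1 kcal/mol for that change, with eight of ten from +0.7 kcal/mol to +1.2 kcal/mol: this step lies inside that span. What to allow for on a next step of this class computed alike: 0.4 kcal/mol around the barrier at M06-2X/def2-TZVP with the class's median added, as in eight of ten or more of these steps. For this step too the sum came within the allowance: 41.0 kcal/mol, 0.0 kcal/mol from its barrier at ωB97M-V/def2-TZVP; with nothing added the two barriers lie 1.1 kcal/mol apart; this step is one of the 170 steps counted.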